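`CC[N:3]=[N+:5]=[N-:9].C[C:7](C=O)=[CH2:1]>>CC[N:3]1[N:5]=[N:9][CH2:1][C@@:7]1(C)C=O`

`CC[N:3]=[N+:5]=[N-:9].CC(=O)[C:7](C)=[CH2:1]>>CC[N:3]1[N:5]=[N:9][CH2:1][C@:7]1(C)C(C)=O`

Taken from left to right as drawn, the one reaction is a 1,3-dipolar cycloaddition of an azide to an alkene and so is the other.

The one change sits in the group on C7: a formyl group in the formyl member, an acetyl group in the acetyl member. Each left-hand side holds two separate molecules. One is the azide, with the nitrogen chain N3, N5, N9 and an ethyl group on N3. The other is the alkene, where C7 carries a methyl group and the carbonyl group and is double-bonded to the methylene end C1. Each right-hand side holds one molecule, with a five-membered ring of N3, N5, N9, C1 and C7. The bonds new to the right-hand side are N3-C7 and N9-C1: N3-C7 forms, and N9-C1 forms. No bond is gone outright, but C7-C1 drops to a single bond and N3-N5 drops to a single bond. The formal charges on N5 and N9 are gone as well. On both sides the changed group is bound directly to C7, an atom whose bonds change. On the right-hand side that makes it a substituent on the ring carbon next to N3 and C1. The formyl hydrogen, and the methyl group that takes its place in the acetyl member, stand on the carbonyl carbon, next to C7.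

Lower means further towards the negative; at 1.0 kcal/mol or less apart, two reaction energies are too close to call; the level B3LYP-D3(BJ)/def2-SVP and the gas phase are common to the four reaction energies; neither kind of energy has structures of its own: structures and harmonic frequencies are those of B3LYP-D3(BJ)/def2-SVP; one definition serves both members: right-hand side less left-hand side, taken between the separate, relaxed molecules of the two sides; the conditions behind a free energy are an ideal gas at 1 atm for each molecule, and 298.15 K; where two molecules become one, the free motion of two is traded for vibration in one, and the entropy so lost puts the reaction energy in free energy above the electronic one.

For the reaction energy in electronic energy the calculation returns -24.2 kcal/mol for the formyl member and -26.0 kcal/mol for the acetyl member: the acetyl member is lower in reaction energy by 1.8 kcal/mol.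

In free energy, -6.5 kcal/mol is computed as the reaction energy of the formyl member, -8.4 kcal/mol as that of the acetyl member; the difference comes to 1.9 kcal/mol, and the lower value belongs to the acetyl member.

Subtracting the formyl member's reaction energy from the acetyl member's gives the energy of a formal exchange: the acetyl member's reaction forwards, the formyl member's backwards.

From electronic energy to free energy, +17.7 kcal/mol is the shift of the formyl member's reaction energy and +17.6 kcal/mol that of the acetyl member's; that takes the difference from -1.8 kcal/mol to -1.9 kcal/mol: a change of 0.1 kcal/mol.

The count for this class covers 490 pairs built from 505 reactions: this change of the kind of energy shifts a reaction energy by 17.6 kcal/mol and the difference within a pair by 0.4 kcal/mol, median sizes; in eight pairs out of ten the difference changes by at most 0.7 kcal/mol; 350 pairs can be ranked in electronic energy, and in free energy the ranking is unchanged in 320, reversed in 1 and lost, as too close, in 29; this pair is part of that count.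

In the case of one more pair from this class, carry the difference in electronic energy over unchanged; eight times out of ten the difference in free energy lies within 0.7 kcal/mol of that; the lower member stays the lower in 320 of 350 pairs that can be ranked; the 0.4 kcal/mol of a difference compares with 17.6 kcal/mol for a reaction energy on its own: at least double; whether the harmonic treatment is right in itself, these counts do not say.

This pair's own difference changes by 0.1 kcal/mol between the two settings, within the rule's 0.7 kcal/mol; the acetyl member stays the lower member, in electronic energy and in free energy.

How often such an estimate holds was counted on some computed cases of the class; for further cases it may hold less often.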